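Problem. Propane and a five-membered lactam react as `C[CH2:1]C.O=[C:4]1CCC[NH:7]1>>C[CH:1](C)[C:4](=O)CCC[NH2:7]`, giving one open-chain amino ketone. How high is the barrier of this step, and which of the two new bonds, N7-H1 or C1-C4, is further along at the transition state? The convention for the answer: the level is B3LYP-D3/TZVP in the gas phase and the energies are given in electronic energy, unless something else is named; a barrier is counted from the separate reactants, each as the data set optimised it on its own. Bond orders and charges are ours, at B3LYP-D3(BJ)/def2-SVP on the geometries of the RGD1 data set; the energies are that set's own, at B3LYP-D3/TZVP; the set assigned the saddle point to this reaction with a trained classifier, and it reports no path followed from it at a DFT level.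

Solution. Begin with the drawn structures. In `C[CH2:1]C` the middle carbon C1 carries two methyl groups and the hydrogen H1. In `O=[C:4]1CCC[NH:7]1` the carbonyl carbon C4 and the nitrogen N7 are neighbours in a ring of five atoms, and N7 bears one hydrogen of its own. In the product `C[CH:1](C)[C:4](=O)CCC[NH2:7]` C1 is attached to the carbonyl carbon, the ring is open, and N7 is a primary amine at the other terminus of a chain of three methylene groups.

Four bonds therefore change. C1-H1 breaks and C4-N7 breaks. C1-C4 forms and N7-H1 forms. The four atoms C1, C4, N7 and H1 make up a ring of four atoms at the saddle point, and every side of that ring is one of the changing bonds.

What does this ring look like? The calculation gives lengths of 2.30 Å for C1-C4 and 1.18 Å for N7-H1 and 1.56 Å for C1-H1 and 1.62 Å for C4-N7 at the transition state.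

How far has each bond changed in that one picture? For the meaning of the terms, charges are IAO charges and bond orders are Wiberg bond orders in the IAO basis, at B3LYP-D3(BJ)/def2-SVP on the data set's geometries. On the two breaking bonds: C1-H1 has made 73% of its change in bond order at the transition state, and C4-N7 has made 44% of its change in bond order. On the two forming bonds: N7-H1 has made 57% of its change in bond order, and C1-C4 has made 33% of its change in bond order. The question about the new bonds is then answered directly: N7-H1 is further along than C1-C4 at the transition state. On the carbon that gives up its hydrogen: C1-H1 is further along than C1-C4 at the transition state.

Where does the electron density sit while H1 lies between C1 and N7? The calculation finds -0.36 e on C1 at the transition state and 0.27 e on H1. Across the amide bond it finds 0.41 e on C4 and -0.35 e on N7.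

How evenly do the four changes share the work? The calculation gives a synchronicity of 0.83 at the transition state, and the four forming and breaking bonds have made 52% of their change in bond order on average at the transition state.

How high is the saddle point? The calculation gives a barrier in electronic energy at B3LYP-D3/TZVP in the gas phase (above the separate reactants, each as the data set optimised it on its own) that comes to 78.1 kcal/mol. How do the two sides compare in energy? The calculation gives a reaction energy in electronic energy at B3LYP-D3/TZVP in the gas phase (between the molecules of the two sides, each as the data set optimised it on its own) that comes to 6.7 kcal/mol. For the back reaction, in which the amine closes the ring again and propane is released, it gives a 71.4 kcal/mol reverse barrier in electronic energy at B3LYP-D3/TZVP in the gas phase (above the product as the data set optimised it on its own).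

Answer: a barrier of 78.1 kcal/mol in electronic energy at B3LYP-D3/TZVP in the gas phase (above the separate reactants, each as the data set optimised it on its own); N7-H1 further along than C1-C4 at the transition state.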